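Notes to self on the bromo allyl vinyl ether rearrangement, forecast against calculation.

What the forecaster could see: the two drawn structures, the labels, the list of bonds that change, and the method and medium that were going to be used. What it could not see: any energy, any length, any bond order. The reactant is `Br/[CH:1]=[CH:2]\[O:3][CH2:6][CH:4]=[CH2:9]` and the product is `Br[C@@H:1]([CH2:9][CH:4]=[CH2:6])[CH:2]=[O:3]`. Reading the drawings is enough to get the skeleton of the step. C1 carries the bromine and is joined to C2 by a double bond. C2 is bonded to the ether oxygen O3, and O3 is bonded to the methylene carbon C6. C6 is bonded to C4, and the chain ends at the terminal alkene carbon C9. In the product the C1-C9 bond forms. The O3-C6 bond breaks. C2-O3 rises to a double bond, giving the aldehyde. C6-C4 rises to a double bond. C1-C2 drops to a single bond, and C4-C9 drops to a single bond. The six reacting atoms C1, C2, O3, C6, C4 and C9 close a ring at the transition state, and its shape is a chair.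

Now the forecast. The forecaster reasoned that bromine on the bond-forming terminus should leave the barrier close to that of the unsubstituted parent system. It reasoned that the barrier might sit slightly under the parent's, since the breaking of the carbon-oxygen bond would gain some charge stabilization from the vinyl fragment. On geometry, the forecaster pictured a carbon-oxygen bond already stretched while the new carbon-carbon bond would still be long. It expected the forming distance to be somewhat longer than in the parent, because the bromine-bearing carbon should be reluctant to pyramidalize at the start. The forecaster judged that both bonds would stand roughly midway between their reactant and product values, so it guessed a central transition state.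

On to the calculation, geometry before energy. The bond that forms ends up as C1-C9 at 1.54 Å at the product end of the path. At the saddle point the optimised structure has C1-C9 at 2.42 Å at the transition state. The forecast of 2.32 Å for C1-C9 came out 0.10 Å too short, which counts as a hit.

The bond that breaks starts out with O3-C6 at 1.43 Å at the reactant end of the path. In the chair it appears as O3-C6 at 1.98 Å at the transition state. For this distance, the forecast of 1.95 Å for O3-C6 came out 0.03 Å too short, which counts as a hit.

Lengths alone do not say how much bonding is left, so bond orders come next. A convention to keep in mind: by bond order is meant the Wiberg bond order in the IAO basis, by charge the IAO charge, at B3LYP-D3(BJ)/def2-SVP. The two sigma bonds show a C1-C9 bond order of 0.28 at the transition state and an O3-C6 bond order of 0.38. Around the rest of the ring, the vinyl ether side has a C1-C2 bond order of 1.47 and a C2-O3 bond order of 1.44. The allyl side has a C6-C4 bond order of 1.41 and a C4-C9 bond order of 1.54. Put as progress, C1-C9 has covered 29% of the way to its product bond order, and O3-C6 has covered 59% of the way to its product bond order. As for the sequence, along the path O3-C6 changes before C1-C9, and along the path the bonds change in one stage. Averaging over both, the two forming and breaking bonds have made 44% of their change in bond order on average at the transition state. Where that places the saddle point: the blind forecast that the transition state would be central holds: this is a central transition state.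

Charges, for the record, each atom next to its own starting value. The oxygen carries -0.32 e on O3 at the reactant end of the path and -0.41 e on O3 at the transition state. The methylene carbon it leaves has -0.04 e on C6 at the reactant end of the path and -0.12 e on C6 at the transition state.

Finally the energies. The convention for these notes: unless something else is named, an energy here is an electronic energy at ωB97M-V/def2-TZVP on geometries from B3LYP-D3(BJ)/def2-SVP in the gas phase, and a barrier is counted from the reactant at its lowest located minimum. Across the whole step the calculation finds a reaction energy in electronic energy between the separate, relaxed molecules of the two sides at ωB97M-V/def2-TZVP//B3LYP-D3(BJ)/def2-SVP in the gas phase that comes to -20.0 kcal/mol. Getting over the chair takes a barrier in electronic energy above the reactant at its lowest located minimum at ωB97M-V/def2-TZVP//B3LYP-D3(BJ)/def2-SVP in the gas phase that comes to 32.3 kcal/mol. The blind forecast of 28.5 kcal/mol for the barrier in electronic energy above the reactant at its lowest located minimum at ωB97M-V/def2-TZVP//B3LYP-D3(BJ)/def2-SVP in the gas phase came out 3.8 kcal/mol too low.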